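The substrate is a vinyl ether of a propargylic alcohol, and the change reads straight off the drawing: `C[C@@H:6]([O:2][CH:1]=[CH2:5])[C:9]#[C:7]c1ccc(F)cc1>>C[CH:6]=[C:9]=[C:7](c1ccc(F)cc1)[CH2:5][CH:1]=[O:2]`. On the left, C6 carries a methyl group and one hydrogen, and it is bonded to the ether oxygen O2 and to the alkyne carbon C9. The other alkyne carbon, C7, carries the para-fluorophenyl ring. On the far side of O2 sits the vinyl group, with C1 on oxygen and C5 as its methylene end.

On the right, C5 is a methylene between the aldehyde carbon C1 and C7, which keeps its aryl ring. C7, C9 and C6 make up the allene, and C6 still has its methyl group and hydrogen. Comparing the two sides, C5-C7 forms and O2-C6 breaks. C1-O2 rises to a double bond and C5-C1 drops to a single bond. C9-C7 drops to a double bond and C6-C9 rises to a double bond. At the transition state the reacting atoms form a ring of six atoms: C5, C1, O2, C6, C9 and C7.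

The step drawn here, read from left to right, is a propargyl Claisen-type [3,3]-sigmatropic rearrangement to an allene. In the computed transition state, the group on the carbon losing its bond to oxygen is pseudo-axial: seen along the breaking bond, it lies nearer than that carbon's hydrogen to the carbon beyond the oxygen; the pseudo-equatorial arrangement was not computed, so this barrier is that of the pseudo-axial arrangement alone and is not shown to be the reaction's lowest.

How high is the climb to that transition state? How far does the number move when the method or the surrounding medium changes? And where does the step end in energy?

Before I plan around any barrier, I pin down what the figure stands for. For this step, barriers are counted from the reactant at its lowest located minimum; unless something else is named they are given in electronic energy, in the gas phase, at ωB97M-V/def2-TZVP//B3LYP-D3(BJ)/def2-SVP. In the calculation, the step carries a barrier of 34.5 kcal/mol in electronic energy above the reactant at its lowest located minimum at ωB97M-V/def2-TZVP//B3LYP-D3(BJ)/def2-SVP in the gas phase.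

The next thing I check is the method behind the number. Keeping the structures of the saddle point and of the minima on both sides as B3LYP-D3(BJ)/def2-SVP gave them, the barrier in electronic energy above the reactant at its lowest located minimum in the gas phase is 28.6 kcal/mol at B3LYP-D3(BJ)/def2-SVP, 29.7 kcal/mol at B3LYP/6-31G(d), 26.5 kcal/mol at B3LYP-D3(BJ)/6-31G(d) and 34.5 kcal/mol at ωB97M-V/def2-TZVP. Beside those four values I write one shift: set against B3LYP-D3(BJ)/def2-SVP, B3LYP-D3(BJ)/6-31G(d)//B3LYP-D3(BJ)/def2-SVP lowers the barrier, counted from the reactant at its lowest located minimum, by 2.1 kcal/mol, both in electronic energy in the gas phase.

Two solvents, each treated two ways, remain to be checked. Going from the gas phase to a conductor-like polarizable continuum model of acetonitrile at B3LYP-D3(BJ)/def2-SVP, in electronic energy, moves the barrier, counted from the reactant at its lowest located minimum, by 0.5 kcal/mol, which counts as about the same, and going from the gas phase to the SMD (solvation model based on density) continuum model of acetonitrile at B3LYP-D3(BJ)/def2-SVP, in electronic energy, moves the barrier, counted from the reactant at its lowest located minimum, by 0.2 kcal/mol, which counts as about the same. For the second solvent, going from the gas phase to a conductor-like polarizable continuum model of toluene at B3LYP-D3(BJ)/def2-SVP, in electronic energy, moves the barrier, counted from the reactant at its lowest located minimum, by 0.3 kcal/mol, which counts as about the same, and going from the gas phase to the SMD (solvation model based on density) continuum model of toluene at B3LYP-D3(BJ)/def2-SVP, in electronic energy, moves the barrier, counted from the reactant at its lowest located minimum, by 0.3 kcal/mol, which counts as about the same.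

The step ends with a -20.5 kcal/mol reaction energy in electronic energy between the minima at the two ends of the path at B3LYP-D3(BJ)/def2-SVP in the gas phase. The step shows a -19.2 kcal/mol reaction energy in electronic energy between the minima at the two ends of the path at ωB97M-V/def2-TZVP//B3LYP-D3(BJ)/def2-SVP in the gas phase.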